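`CC(C)(C)[S@@:9](=[O:5])[S:7][CH2:4]c1c(F)c(F)c(F)c(F)c1F`

The bond to be made is H4-O5, and the bonds to be broken are H4-C4 and S7-S9, in the reaction `CC(C)(C)[S@@:9](=[O:5])[S:7][CH2:4]c1c(F)c(F)c(F)c(F)c1F>>CC(C)(C)[S:9][OH:5].Fc1c(F)c(F)c([CH:4]=[S:7])c(F)c1F`. The step drawn here, read from left to right, is a syn elimination of a thiosulfinate over five centres, giving a thiocarbonyl compound and a sulfenic acid. The reactant is a single neutral molecule, a thiosulfinate in which S9 carries a tert-butyl group, a double bond to O5 and a single bond to S7. S9 is a stereocentre, and the drawing fixes its configuration. S7 links S9 to C4. C4 is a methylene carbon: it bears H4, a further hydrogen and a pentafluorophenyl group, a six-membered carbon ring with fluorine on each of the five positions beyond the one joined to C4. H4 passes from C4 to O5. S9-O5 drops to a single bond, and C4-S7 rises to a double bond. At the saddle point the reacting atoms H4, C4, S7, S9 and O5 form a ring of five atoms. Two neutral products separate. One is the sulfenic acid, in which S9 is bonded to the tert-butyl group and to O5, and O5 is bonded to the former H4; with two substituents, S9 is no stereocentre in this molecule. The other is the thiocarbonyl compound, in which C4 bears one hydrogen, the pentafluorophenyl group and S7, and S7 is a terminal sulfur joined to C4 alone. A solvent model enters by single points alone, on the geometries optimised in the gas phase; the level is B3LYP-D3(BJ)/def2-SVP throughout, and the kind of energy is electronic; barriers are heights above the reactant at its lowest located minimum. In a conductor-like polarizable continuum model of acetonitrile this step's barrier is 15.9 kcal/mol; in the SMD (solvation model based on density) continuum model of acetonitrile it is 15.4 kcal/mol, and the shift is -0.5 kcal/mol. Looking at all 89 counted steps of this class, a median shift of -0.5 kcal/mol is found, and a span of -0.7 kcal/mol to -0.3 kcal/mol for eight of ten; this step belongs to those counted and lies within that span. For a further step that belongs to this class, the class's rule gives that step's barrier in the SMD model of acetonitrile as the one in the conductor-like model of acetonitrile less 0.5 kcal/mol; the margin that goes with the estimate is 0.2 kcal/mol, the span's greatest distance from the median; such a margin leaves each model's own error aside. For the step at hand, 15.9 kcal/mol less 0.5 kcal/mol gives 15.4 kcal/mol, the very value computed in the SMD model of acetonitrile, to the tenth; with nothing taken off the gap would be 0.5 kcal/mol. Oxidised sulfur needs a larger basis than def2-SVP. On the same geometries the more reliable ωB97M-V/def2-TZVP puts this step's gas-phase barrier 9.1 kcal/mol higher than B3LYP-D3(BJ)/def2-SVP does.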